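Both partners carry a heteroatom on a carbon of their double bond, an amino group on one and a hydroxyl group on the other, and the reaction as drawn is `C=[C:3](C)[NH2:8].C[C:1](O)=[C:7](C)C>>C=[C:3](C)[C:1](C)(O)[C:7](C)(C)[NH2:8]`. This step is classed by the bonds that change in it: a carbon-carbon bond forms, a carbon-nitrogen bond forms, a carbon-nitrogen bond breaks and a carbon-carbon double bond becomes a single bond; the other members are steps that start from two molecules, taken from a public data set and computed anew, that share this pattern. The sorting looks at the changing bonds and at which of them share an atom, at nothing beyond in the molecules; the members hold up to 10 non-hydrogen atoms.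

One partner, `C=[C:3](C)[NH2:8]`, is an enamine: C3 holds the primary amino group with its nitrogen N8, a methyl group and a double bond to a methylene end. The other partner, `C[C:7](C)=[C:1](C)O`, is an enol: C1 holds the hydroxyl group and a methyl group, and C7, at the other end of the double bond, holds two methyl groups. No hydrogen sits directly on C1 or C7. The reacting atoms of the enamine, C3 and N8, are bonded to each other as drawn, and so are those of the enol, C1 and C7.

Two bonds form in this step: C1-C3 joins the molecules through carbon, and C7-N8 joins them through nitrogen. C3-N8 breaks, which takes the amino group off C3, and C1-C7 drops to a single bond. At the saddle point the reacting atoms C1, C3, N8 and C7 form a ring of four atoms. The product, `C=[C:3](C)[C:1](C)(O)[C:7](C)(C)[NH2:8]`, is one open-chain molecule with two new bonds: C1 now bears the hydroxyl group, its methyl group, C3 and C7; C7 bears the amino group and two methyl groups; and C3 has C1 where the nitrogen stood.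

Geometries from B3LYP-D3(BJ)/def2-SVP; on them electronic energies in the gas phase, barriers from the separated molecules. This step's barrier reads 53.4 kcal/mol at B3LYP-D3(BJ)/def2-SVP and 58.9 kcal/mol at ωB97M-V/def2-TZVP, a move by +5.5 kcal/mol. The 217 steps of its class computed alike show +3.7 kcal/mol in the median for that change, eight of ten between +2.1 kcal/mol and +5.5 kcal/mol: this step lies at the upper edge of that span. For a next step of this class computed alike, add the class's median to its barrier at B3LYP-D3(BJ)/def2-SVP and allow 1.8 kcal/mol either way for the barrier at ωB97M-V/def2-TZVP: the sum lay that near in eight of ten or more of the steps counted. Taken as it is, this step's barrier at B3LYP-D3(BJ)/def2-SVP misses the one at ωB97M-V/def2-TZVP by 5.5 kcal/mol; with the median added the sum reads 57.1 kcal/mol and misses by 1.8 kcal/mol: within the allowance. This step is one of the 217 steps counted.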